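Which bonds have to be made and broken in the step `CC[C:8]1=[C:5](OC)[CH2:3][S:6](=O)(=O)[CH2:2]1>>CC[C:8]([C:5](OC)=[CH2:3])=[CH2:2].O=[S:6]=O`? As drawn, from left to right, this step is a cheletropic loss of sulfur dioxide from a 3-sulfolene to a diene. The bonds to be broken are C3-S6 and C2-S6, the two links that hold the sulfur atom S6 in the ring. No link appears between atoms that are unbonded in the reactant: the three carbon-carbon connections of the diene, C8-C2, C5-C8 and C3-C5, are all present in the ring already, and what changes among them is their order.

The reactant `CC[C:8]1=[C:5](OC)[CH2:3][S:6](=O)(=O)[CH2:2]1` is a five-membered ring of four carbon atoms and one sulfur atom, read round as C8, C5, C3, S6, C2. S6 carries two oxygen atoms, each joined by a double bond, and it keeps both of them throughout the step. C2 and C3 are methylene carbons, each bonded to S6 and to one alkene carbon of the ring. C8 and C5 are those alkene carbons, joined by the one carbon-carbon double bond of the reactant. C8 carries an ethyl group and C5 a methoxy group, attached through its oxygen. The two groups stand on neighbouring ring atoms, and none of their bonds is on the list of those that change.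

As the ring opens, C3-C5 rises to a double bond, C8-C2 rises to a double bond, and C5-C8 drops to a single bond. The open-chain product `[CH2:2]=[C:8](CC)[C:5](=[CH2:3])OC` has two methylene ends, C2 and C3, each now bearing a double bond to its neighbour. The other product, `O=[S:6]=O`, is S6 with its two oxygen atoms and no carbon.

Counted from the reactant at its lowest located minimum: electronic energies, gas phase, geometries from B3LYP-D3(BJ)/def2-SVP throughout. 16.7 kcal/mol at B3LYP-D3(BJ)/def2-SVP, 23.0 kcal/mol at B3LYP-D3(BJ)/def2-TZVP: this step's barrier moves by +6.3 kcal/mol between the two. Eight of ten of the 477 steps of its class computed alike show a move between +3.7 kcal/mol and +6.3 kcal/mol, with a median of +5.2 kcal/mol: this step lies at the upper edge of that span. In eight of ten or more of these steps the class's median, added to the barrier at B3LYP-D3(BJ)/def2-SVP, gave the barrier at B3LYP-D3(BJ)/def2-TZVP to within 1.5 kcal/mol: on a next step of the class computed alike allow for that much. On this step itself 16.7 kcal/mol with the median added gives 21.9 kcal/mol, 1.1 kcal/mol from the 23.0 kcal/mol at B3LYP-D3(BJ)/def2-TZVP: within that allowance. On the same geometries the more reliable ωB97M-V/def2-TZVP gives this step a barrier of 31.0 kcal/mol.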